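Start with what you can read off the drawing, and keep your eye on the groups that sit on or next to the reacting atoms: `C[N-:4][N+:3]#[C:2]C(F)(F)F.C/[CH:5]=[CH:1]/C1OCCO1>>C[N:4]1[N:3]=[C:2](C(F)(F)F)[C@H:1](C2OCCO2)[C@H:5]1C`.

On the left you have two partners. One of them is a chain of three reacting atoms: N4, N3 and C2. N4 carries a methyl group and the formal negative charge. N3, in the middle, carries the formal positive charge and no substituent. C2 carries the trifluoromethyl group. The other partner is an alkene with two reacting atoms, C1 and C5, and each of them holds one hydrogen. C5 carries a methyl group. C1 carries a five-membered ring with two oxygens in it, joined through the ring carbon that lies between those oxygens.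

The step drawn here, read from left to right, is a 1,3-dipolar cycloaddition of a nitrile imine to an alkene.

Now compare the two sides of the arrow. Two bonds form, C2-C1 and N4-C5, and they link the atoms N4, N3, C2, C1 and C5 into a new ring. C1-C5 drops to a single bond. C2-N3 is drawn triple on the left and double on the right. On the right, you still find the methyl groups on N4 and C5, the trifluoromethyl group on C2, and the ring with the two oxygens on C1. The formal charges of the left are gone from the drawing.

Settle the terms next. For the energies, unless something else is named, barriers are counted from the complex of the two partners and given in electronic energy, in the gas phase, at B3LYP-D3(BJ)/def2-SVP. For the bonds, the charges are IAO charges and the bond orders are of Wiberg's kind, in the IAO basis.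

How far apart stand C2 and C1, and N4 and C5? 1% into the stretch of the path in which the bonds change, the electronic energy at B3LYP-D3(BJ)/def2-SVP in the gas phase stands at 4.7 kcal/mol above the complex of the two partners; C2-C1 is 2.65 Å long (bond order 0.06), N4-C5 is 2.79 Å long (0.05).

Where does the transition state lie? 30% of the stretch of the path in which the bonds change lies before the transition state.

How high is it? The climb to it comes out as a 7.6 kcal/mol barrier in electronic energy above the complex of the two partners at B3LYP-D3(BJ)/def2-SVP in the gas phase. Beside it stands a 10.0 kcal/mol barrier in electronic energy above the complex of the two partners at ωB97M-V/def2-TZVP//B3LYP-D3(BJ)/def2-SVP in the gas phase.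

How far have the two forming bonds come at the transition state? The two forming bonds have made 21% of their change in bond order at the transition state, on average: by that measure (under 40% early, over 60% late) it is early; where it lies on the way, in per cent of the stretch, is another measure.

The path has a single stage.

And what do you find for C2-C1 and N4-C5 on the far side of the barrier? 99% into the stretch of the path in which the bonds change, the electronic energy at B3LYP-D3(BJ)/def2-SVP in the gas phase stands at 48.3 kcal/mol below the complex of the two partners; C2-C1 is 1.60 Å long (bond order 0.95), N4-C5 is 1.64 Å long (0.89).

From the point at 99% of that stretch the energy has 16.1 kcal/mol yet to fall to the minimum at the product end of the path. For the step as drawn, the calculation gives a -64.4 kcal/mol reaction energy in electronic energy between the minima at the two ends of the path at B3LYP-D3(BJ)/def2-SVP in the gas phase.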